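`CC(=O)[N-:2]/[N+:9](C)=[N:7]/C.CC(=O)O[CH:1]=[CH2:4]`

An acetyl group sits on N2 of the azimine, which bears the formal negative charge, and a methyl group sits on each of N9 and N7, with the formal positive charge on N9; on the alkene, vinyl acetate, an acetoxy group sits on C1, and C4 is a methylene end: `CC(=O)[N-:2]/[N+:9](C)=[N:7]/C.CC(=O)O[CH:1]=[CH2:4]>>CC(=O)O[C@H:1]1[N:2](C(C)=O)[N:9](C)[N:7](C)[CH2:4]1`. As drawn, from left to right, this step is a 1,3-dipolar cycloaddition of an azimine to an alkene. The nitrogen chain runs from N2 through N9 to N7, with N7-N9 drawn as a double bond, and C4-C1 is the double bond of the alkene. Two bonds form in the same step: N7-C4 joins the methyl-bearing end of the chain to the methylene carbon, and N2-C1 joins the acetyl-bearing end to the acetoxy-bearing carbon. N7-N9 drops to a single bond, and C4-C1 drops to a single bond. The formal charges on N2 and N9 are absent from the product, `CC(=O)O[C@@H:1]1[CH2:4][N:7](C)[N:9](C)[N:2]1C(C)=O`, a neutral five-membered ring of C1, N2, N9, N7 and C4 with three nitrogens in a row. C1 is drawn there as a stereocentre. No structure was relaxed in a solvent model: each such model acts on the gas-phase geometries as they are; every barrier here is an electronic energy at B3LYP-D3(BJ)/def2-SVP; the zero of every barrier is the separated molecules. For this step the calculation gives a barrier of 6.1 kcal/mol in the gas phase and of 7.8 kcal/mol in a conductor-like polarizable continuum model of toluene, and the shift is +1.7 kcal/mol. Taking the 203 counted steps of the class together, a median shift of +2.3 kcal/mol is found, and a span of +1.0 kcal/mol to +3.5 kcal/mol for eight of ten; this step is one of the counted; it lies within that span. If a further step of this class is in question, the barrier in the conductor-like model of toluene is estimated as the one in the gas phase plus 2.3 kcal/mol; the margin on that is 1.3 kcal/mol (so far does the span reach from its median); such a margin leaves the continuum model's own error aside; at 1.3 kcal/mol the margin is over half of the median's 2.3 kcal/mol: the rule says which way the barrier shifts rather than how far. Taking this step as the case, 6.1 kcal/mol plus 2.3 kcal/mol is 8.4 kcal/mol, and the calculation in the conductor-like model of toluene has 7.8 kcal/mol; the two lie 0.6 kcal/mol apart, inside the margin; the barrier in the gas phase, left as it is, lies 1.7 kcal/mol from the value computed in the conductor-like model of toluene. On the same geometries the more reliable ωB97M-V/def2-TZVP gives this step a gas-phase barrier of 13.3 kcal/mol.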